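`[CH2:5]1[N:7]([C:6]([CH2:1][CH3:3])=[O:4])[CH2:2]c2n(nc(C)c2C1=O)-c1cc(c(C(=O)N)cc1)NCCCOC`

Begin with the rings of the first molecule: a benzene ring holds a pyrazole by one of the pyrazole nitrogens, and that pyrazole shares an edge with a further ring containing N7 and a ketone. Here it is: `[CH2:5]1[N:7]([C:6]([CH2:1][CH3:3])=[O:4])[CH2:2]c2n(nc(C)c2C1=O)-c1cc(c(C(=O)N)cc1)NCCCOC`, case A. The benzene ring also bears a primary amide and an amino group with a methoxypropyl chain. On N7 sits C6, which carries O4 and an ethyl group built from C1 and C3. The ring neighbours of N7 are C2, a methylene bonded to a pyrazole carbon, and C5, a methylene bonded to the ketone carbon.

Turn now to `N1(c2c(cccc2)SCC1=O)CC[C:9](=[O:8])[N:12]1[CH2:11]CSC[CH2:10]1`, case B. A benzene ring shares an edge with a ring holding sulfur and an amide nitrogen, and from that nitrogen a chain of methylene groups runs to C9. C9 carries O8 and N12, and N12 belongs to a separate thiomorpholine ring, flanked by C10 and C11, with sulfur across the ring.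

What happens at C6-N7 and at C9-N12? The step, each time, is a rotation about the carbon-nitrogen bond of a tertiary amide. You find the same frame in each drawing: a carbonyl carbon with a chain on it, and a ring nitrogen flanked by methylene groups. What those methylene groups lead to differs: a fused pyrazole and a ketone in case A, a sulfur-bearing ring in case B. The molecules differ in more than the groups beside the axis. Where do the figures come from? The origin of both energies and geometries is a neural network potential named OrbMol v2.

Take case A first. C2 and C5 of case A trade places: C2 is on the side of O4 at the outset, C5 at the finish. At the top both groups on N7 of case A lean toward O4, one on each face of the carbonyl plane. Now read the angles that track this exchange. The dihedral angle O4-C6-N7-C5 of case A reads 61° at the top, against about 180° at the outset and about 5° at the finish, and the torsion angle O4-C6-N7-C2 of case A goes from about -5° at the outset to -64° at the top and to about 180° at the finish. What does the nitrogen do? The angle sum at N7 of case A is 359° at the outset, about 330° at the top and 360° at the finish. Look next along the turning bond. C6-N7 of case A is 1.37 Å at the outset, 1.45 Å at the top and 1.38 Å at the finish. And the carbonyl group? At the outset C6-O4 of case A is 1.22 Å, at the top 1.20 Å, at the finish 1.22 Å, and C6-C1 of case A reads 1.50 Å at the top, against 1.51 Å at the outset and 1.52 Å at the finish. Does the ethyl group stay still? A turn about C1-C6 of case A comes with the motion: the torsion angle C3-C1-C6-O4 of case A reads 1° at the top, against about -95° at the outset and about 100° at the finish. Now for the energies. The zero is the first minimum, in gas-phase electronic energy. You climb to a saddle point 13.4 kcal/mol above the start for case A. Each barrier comes from one starting conformer only. The step of case A ends 1.3 kcal/mol above its start. The same top leaves 12.1 kcal/mol for the reverse step of case A.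

Now case B. C10 and C11 of case B trade places: C10 is on the side of O8 at the outset, C11 at the finish. C9-N12 of case B is 1.36 Å at the outset, 1.43 Å at the top and 1.36 Å at the finish. Your climb here ends at a saddle point 19.2 kcal/mol above the start for case B. The second minimum of case B sits 1.0 kcal/mol above the first. C10 and C11 of case B are alike in the drawing, so any gap between the ends comes from the shape of the rest. How good are these energies? The potential approximates ωB97M-V with def2-TZVPD. How far did the search go? One saddle point was computed in each molecule, and others may exist. Which molecule turns over the lower barrier? Case A passes over a barrier 5.8 kcal/mol lower than that of case B.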